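Let us put the reactant on the board, `FC(F)(F)/[CH:5]=[CH:6]\[O:4][CH2:2][CH:9]=[CH2:8]`, and read off what surrounds the reacting atoms. C5 carries the trifluoromethyl group and is doubly bonded to C6. C6 is attached to the ether oxygen O4, O4 to the methylene carbon C2, and C2 to the vinyl pair C9 and C8. That makes a chain of six atoms running from C5 round to C8. In the product, `FC(F)(F)[C@H:5]([CH2:8][CH:9]=[CH2:2])[CH:6]=[O:4]`, C5 is a stereocentre bearing the trifluoromethyl group, an aldehyde and an allyl arm.

Which bonds must change? C5-C8 forms and O4-C2 breaks. C6-O4 rises to a double bond, and C2-C9 rises to a double bond. C5-C6 drops to a single bond, and C9-C8 drops to a single bond. At the transition state the reacting atoms form a ring of six atoms, a chair.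

How high is the saddle point, and what do we mean when we quote one number for it? We need a convention: unless something else is named, an energy here is an electronic energy at ωB97M-V/def2-TZVP on geometries from B3LYP-D3(BJ)/def2-SVP in the gas phase, and a barrier is counted from the reactant at its lowest located minimum. On that footing the calculation gives a 31.5 kcal/mol barrier in electronic energy above the reactant at its lowest located minimum at ωB97M-V/def2-TZVP//B3LYP-D3(BJ)/def2-SVP in the gas phase.

From where else can we count? Following the path back from the saddle point leads to a minimum of its own, and from there we have a 32.0 kcal/mol barrier in electronic energy above the minimum at the reactant end of the path at ωB97M-V/def2-TZVP//B3LYP-D3(BJ)/def2-SVP in the gas phase.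

Now we keep the zero and walk through the kinds of energy. With the vibrational ground state included, going from electronic energy to electronic energy with zero-point energy at B3LYP-D3(BJ)/def2-SVP in the gas phase moves the barrier, counted from the reactant at its lowest located minimum, by 0.9 kcal/mol, which counts as about the same. The next rung is the thermal one, where going from electronic energy to enthalpy at B3LYP-D3(BJ)/def2-SVP in the gas phase lowers the barrier, counted from the reactant at its lowest located minimum, by 1.7 kcal/mol. We then write up a 29.8 kcal/mol barrier in enthalpy above the reactant at its lowest located minimum at ωB97M-V/def2-TZVP//B3LYP-D3(BJ)/def2-SVP in the gas phase.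

What does the free energy do? In the plain harmonic treatment, going from electronic energy to free energy (harmonic, 1 atm) at B3LYP-D3(BJ)/def2-SVP in the gas phase raises the barrier, counted from the reactant at its lowest located minimum, by 3.2 kcal/mol. The result is a 34.7 kcal/mol barrier in free energy (harmonic, 1 atm) above the reactant at its lowest located minimum at ωB97M-V/def2-TZVP//B3LYP-D3(BJ)/def2-SVP in the gas phase.

How are the soft vibrations handled? In the treatment after Grimme, the entropy of every vibration is blended between a harmonic oscillator and a free rotor, leaning toward the rotor as the vibration gets softer, while zero-point energy and enthalpy remain harmonic. With that treatment, going from electronic energy to free energy (low modes after Grimme, 1 atm) at B3LYP-D3(BJ)/def2-SVP in the gas phase raises the barrier, counted from the reactant at its lowest located minimum, by 1.2 kcal/mol.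

And the standard state? For this step the last entry on the board is a 32.7 kcal/mol barrier in free energy (low modes after Grimme, 1 M) above the reactant at its lowest located minimum at ωB97M-V/def2-TZVP//B3LYP-D3(BJ)/def2-SVP in the gas phase.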